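`C=[C:3]([N:5]=[C:8]=O)[OH:4]`

Let us draw the ring in which the bonds change: C3, O4, C8 and N5, the four reacting atoms that close up at the saddle point. We start from `C=[C:3]([N:5]=[C:8]=O)[OH:4]`. C3 carries the hydroxyl oxygen O4 and the nitrogen N5, and N5 is joined by a double bond to C8, the carbon of the isocyanate group. On the other side of the arrow stands `C=[C:3]=[N:5][C:8](=O)[OH:4]`, where the hydroxyl group has left C3 and sits on C8.

We read the changes off the two drawings. O4-C8 forms. C3-O4 breaks. N5-C8 drops to a single bond. C3-N5 rises to a double bond. The hydroxyl group keeps its hydrogen throughout; it is the whole group that moves from one carbon to the other, across the nitrogen between them. The methylene end on C3 and the terminal oxygen on C8 stay attached as they were.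

Now we want energies, and that needs a convention before any number goes on the board: the level is B3LYP-D3(BJ)/def2-SVP in the gas phase and the energies are given in electronic energy, unless something else is named; a barrier is counted from the minimum at the reactant end of the path. The saddle point and the minima on both sides of it were optimised there, and every other level we write down is a single point on those geometries.

What does it cost to pass the hydroxyl group through this ring? How does the product end of the path compare with the reactant end? And how does the answer depend on the level we ask?

For the climb at the geometry's own level the calculation gives a barrier of 52.8 kcal/mol in electronic energy above the minimum at the reactant end of the path at B3LYP-D3(BJ)/def2-SVP in the gas phase. Across the step we find a reaction energy of 11.5 kcal/mol in electronic energy between the minima at the two ends of the path at B3LYP-D3(BJ)/def2-SVP in the gas phase.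

We begin the tour by taking the dispersion term away. That leaves a barrier of 53.0 kcal/mol in electronic energy above the minimum at the reactant end of the path at B3LYP/def2-SVP//B3LYP-D3(BJ)/def2-SVP in the gas phase, with a reaction energy of 11.1 kcal/mol in electronic energy between the minima at the two ends of the path at B3LYP/def2-SVP//B3LYP-D3(BJ)/def2-SVP in the gas phase. As for the term itself, at B3LYP-D3(BJ)/def2-SVP, in electronic energy, the D3(BJ) dispersion term moves the barrier, counted from the minimum at the reactant end of the path, by 0.2 kcal/mol, which counts as about the same.

Next on the board come the two triple-zeta levels. The one we take up now returns a barrier of 53.5 kcal/mol in electronic energy above the minimum at the reactant end of the path at M06-2X/def2-TZVP//B3LYP-D3(BJ)/def2-SVP in the gas phase. The step itself comes out as a reaction energy of 10.0 kcal/mol in electronic energy between the minima at the two ends of the path at M06-2X/def2-TZVP//B3LYP-D3(BJ)/def2-SVP in the gas phase. Against our starting point, going from B3LYP-D3(BJ)/def2-SVP to M06-2X/def2-TZVP//B3LYP-D3(BJ)/def2-SVP, in electronic energy in the gas phase, moves the barrier, counted from the minimum at the reactant end of the path, by 0.7 kcal/mol, which counts as about the same.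

The remaining level has a barrier of 50.0 kcal/mol in electronic energy above the minimum at the reactant end of the path at ωB97M-V/def2-TZVP//B3LYP-D3(BJ)/def2-SVP in the gas phase. For the two ends of the path it yields a reaction energy of 9.1 kcal/mol in electronic energy between the minima at the two ends of the path at ωB97M-V/def2-TZVP//B3LYP-D3(BJ)/def2-SVP in the gas phase. Set beside where we began, going from B3LYP-D3(BJ)/def2-SVP to ωB97M-V/def2-TZVP//B3LYP-D3(BJ)/def2-SVP, in electronic energy in the gas phase, lowers the barrier, counted from the minimum at the reactant end of the path, by 2.8 kcal/mol.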